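`CS/[CH:6]=[CH:4]/[CH:1]=[CH2:7].N#C/[CH:3]=[CH:9]\C#N`

The forecaster reasoned that the methylthio group on C6 would push electron density into the four-carbon chain and gather the amplitude of its filled frontier orbital on the far end, C7. It reasoned that the two cyano groups would pull the empty frontier orbital of the other molecule down. From that pairing the forecaster expected a barrier well below that of an unsubstituted parent case. For the new bonds, the forecaster expected unequal lengths at the transition state. The bond from C7 should be the tighter contact, the forecaster thought, since C7 carries no substituent and should have the larger coefficient. The bond from C6 should stay wider, the forecaster argued, since C6 carries the methylthio group and should have the smaller coefficient. The forecaster judged that one bond would be a good way along while the other would only be loosely set up, and it reasoned that the transition state should therefore be central.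

What can be read off the drawings with no calculation at all? The reaction is `CS/[CH:6]=[CH:4]/[CH:1]=[CH2:7].N#C/[CH:3]=[CH:9]\C#N>>CS[C@H:6]1[CH:4]=[CH:1][CH2:7][C@H:3](C#N)[C@@H:9]1C#N`, and partner A is `[CH2:7]=[CH:1]/[CH:4]=[CH:6]/SC`, which bears C1, C4, C6 and C7, and partner B is `N#C/[CH:3]=[CH:9]\C#N`, which bears C3 and C9. Two bonds form, C7-C3 and C6-C9, so a six-membered carbon ring closes. In the drawn product C1-C4 rises to a double bond. C7-C1 drops to a single bond, C4-C6 drops to a single bond, and C3-C9 drops to a single bond. The sulfur substituent stays on C6, and each of C3 and C9 keeps its cyano group. The saddle point examined is the exo one, with the reacting atoms in a ring of six.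

What has to be known next is the geometry at that saddle point, bond by bond. Start with the end of the chain that carries only hydrogens. The optimised structure has C7-C3 at 2.05 Å at the transition state. On this contact, the forecast of 2.15 Å for C7-C3 was 0.10 Å too long, which counts as a hit. Then comes the end that carries sulfur, where the same structure shows C6-C9 at 2.45 Å. The forecast of 2.45 Å for C6-C9 was exactly right, which counts as a hit.

A distance alone does not say how much bonding is there, and a definition is needed to ask that question: charges are IAO charges and bond orders are Wiberg bond orders in the IAO basis, at B3LYP-D3(BJ)/def2-SVP. By that count, C7-C3 has made 49% of its change in bond order at the transition state, while C6-C9 has made 28% of its change in bond order. For the pair as a whole, the two forming bonds have made 38% of their change in bond order on average. As to where the saddle point lies along the way, the blind forecast that the transition state would be central does not hold: the transition state is early.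

How high is the climb? An energy means nothing until its convention is fixed: the level is ωB97M-V/def2-TZVP//B3LYP-D3(BJ)/def2-SVP in the gas phase and the energies are given in enthalpy, unless something else is named; a barrier is counted from the separated molecules. How much does the answer depend on the method chosen? On one fixed set of geometries, with the saddle point and the minima on both sides kept as optimised at B3LYP-D3(BJ)/def2-SVP, the barrier in enthalpy above the separated molecules in the gas phase comes to 8.6 kcal/mol at B3LYP-D3(BJ)/def2-SVP, 12.3 kcal/mol at B3LYP-D3(BJ)/def2-TZVP, 6.4 kcal/mol at PBE0-D3(BJ)/def2-SVP, 9.1 kcal/mol at PBE0-D3(BJ)/def2-TZVP and 15.6 kcal/mol at ωB97M-V/def2-TZVP. Against the final entry of that series, the blind forecast of 15.0 kcal/mol for the barrier in enthalpy above the separated molecules at ωB97M-V/def2-TZVP//B3LYP-D3(BJ)/def2-SVP in the gas phase was 0.6 kcal/mol too low, which counts as a hit.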